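Drawn with its labels, the step reads `C[C@@]1(c2ccc(-c3ccc4ccccc4c3)[c:8]c2OC[CH:5]=[CH2:7])OC(=O)NC1=O>>C[C@@]1(c2ccc(-c3ccc4ccccc4c3)[c:8]3c2OC[CH:5][CH2:7]3)OC(=O)NC1=O`. C8 is the aryl carbon that carries the radical. One of its ring neighbours bears the naphthyl group, and the other bears the oxygen of the allyl ether. That oxygen is linked through a methylene group to C5, and C5 is doubly bonded to the terminal methylene carbon C7. The five-membered ring with its methyl-bearing quaternary carbon stands on the aryl ring, next to the oxygen-bearing carbon. Between C7 and C8 a new bond forms, and C7-C5 becomes single; in the product C5 carries the radical. In kind, the step is an attack of an aryl radical on an allyl group that closes a six-membered ring.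

The forecaster reasoned that an aryl radical should be very reactive because its unpaired electron would sit in an in-plane orbital with much s character. The new carbon-carbon bond was expected to be much stronger than the pi bond lost. The forecaster concluded that the transition state should be early, with a long forming bond. Reaching the terminal carbon over the short tether should exact a price, and attack at the unhindered methylene should offset part of it. The forecaster assumed that freezing the allyl rotors would add an entropic cost to the enthalpic barrier.

Which distances mark the transition state? The optimised structures have a C7-C8 length of 2.33 Å at the saddle point and C7-C5 measuring 1.34 Å in the transition state. For comparison, the alkene carbons show C7-C5 measuring 1.32 Å at the reactant end. The blind forecast of 2.30 Å for C7-C8 at the saddle point ended up 0.03 Å too short.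

The source of energies and coordinates is the neural network potential OrbMol v2. For what comes next, barriers count from the starting minimum, in gas-phase free energy (low modes after Grimme, at 298 K and 1 atm). How high is the barrier? The computation returns a barrier of 6.9 kcal/mol. The blind forecast of 9.0 kcal/mol for the barrier proved 2.1 kcal/mol too high. The path began from a single initial conformer.

The new ring closes with a C7-C8 length of 1.51 Å at the product end and C7-C5 measuring 1.49 Å in the path's last minimum. The energy balance of the step comes to a -36.4 kcal/mol reaction energy from one end of the path to the other. The potential aims to copy ωB97M-V in def2-TZVPD.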